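`CC(C)[C:9](=[CH2:4])[CH2:2][S@@:6](C)=[O:3]`

An isopropyl group sits on C9 and a methyl group on S6, in the step drawn as `CC(C)[C:9](=[CH2:4])[CH2:2][S@@:6](C)=[O:3]>>CC(C)[C:9]([CH2:4][O:3][S:6]C)=[CH2:2]`.

As drawn, from left to right, this step is a [2,3]-sigmatropic rearrangement of an allylic sulfoxide or selenoxide (the Mislow-Evans type).

What is the molecule on the left? It is the allylic sulfoxide `[CH2:4]=[C:9]([CH2:2][S@@:6](C)=[O:3])C(C)C`. C9 carries the methylene carbon C4 by a double bond and the methylene carbon C2 by a single bond. C2 is bonded to S6, and S6 carries O3 by a double bond. S6 is a stereocentre in this molecule.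

What is the molecule on the right? It is the sulfenate ester `[CH2:2]=[C:9]([CH2:4][O:3][S:6]C)C(C)C`, an open chain in which S6 is bonded to O3 and to the methyl group. S6 is drawn here with no stereocentre.

Which bonds differ between the two sides? C4-O3 is the new bond, and C2-S6 is lost. C9-C2 rises to a double bond, C4-C9 drops to a single bond, and S6-O3 drops to a single bond.

Both levels are run on one set of geometries, from B3LYP-D3(BJ)/def2-SVP; the comparison is of electronic energies in the gas phase; a reaction energy is the difference between the reactant and the product, each at its lowest located minimum.

This step's reaction energy is -9.7 kcal/mol at B3LYP-D3(BJ)/def2-SVP and 1.5 kcal/mol at ωB97M-V/def2-TZVP; that is a shift of +11.2 kcal/mol; the reaction energy's sign turns between the two levels.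

Within the class, over 139 counted steps, the median shift is +8.8 kcal/mol and eight of ten fall between +2.1 kcal/mol and +10.7 kcal/mol; this step, one of those counted, lies over that span.

On a further step of the class, add 8.8 kcal/mol to its reaction energy at B3LYP-D3(BJ)/def2-SVP to estimate the one at ωB97M-V/def2-TZVP, give or take 6.7 kcal/mol (how far the span above reaches from its median); what the margin covers is the shift's spread among the counted steps, not the error of either level.

This step by the rule: -9.7 kcal/mol plus 8.8 kcal/mol comes to -0.9 kcal/mol, against 1.5 kcal/mol at ωB97M-V/def2-TZVP, 2.4 kcal/mol away, inside the margin; since the margin is the span's longer side, a step beyond the end nearer the median can still lie inside it.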